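Start with what has to be made and broken in `C[c:6]1[n:7][cH:4][n:2](C)[c:9]1O>>C[C:6]1(/[C:9](O)=[N:2]/C)[N:7]=[CH:4]1`: the C6-C4 bond has to form and the N2-C4 bond has to break. A carbon-carbon bond forms, an aromatic carbon-nitrogen bond breaks, two aromatic carbon-nitrogen bonds become double bonds, an aromatic carbon-carbon bond becomes a single bond and an aromatic carbon-nitrogen bond becomes a single bond: this pattern the step shares with the other members of its class, steps that start from one molecule, all from two public data sets, all recomputed at one level. The sorting looks at the changing bonds and at which of them share an atom, at nothing beyond in the molecule; the members hold up to 9 non-hydrogen atoms. The starting molecule is an imidazole, a five-membered aromatic ring that runs C6, N7, C4, N2, C9 and back to C6. C6 carries a methyl group, C9 a hydroxyl group, N2 a second methyl group and C4 a hydrogen; N7 carries no substituent. C4 and C6 are the two ring neighbours of N7, so the C6-C4 bond links the atoms on either side of that nitrogen. Breaking N2-C4 opens the five-membered ring between N2 and C4. The product `C/[N:2]=[C:9](\O)[C:6]1(C)[CH:4]=[N:7]1` is an azirine, a three-membered ring of C6, N7 and C4 closed by the new C6-C4 bond; in it C4-N7 rises to a double bond and C6-N7 drops to a single bond. Outside that ring, C9-C6 drops to a single bond and N2-C9 rises to a double bond. C6 now bears the methyl group and the open chain through C9, and C9 bears the hydroxyl group beside its double bond to the methyl-bearing N2. Both barriers count from the minimum at the reactant end of the path, at B3LYP-D3(BJ)/def2-SVP in the gas phase, with geometries and harmonic frequencies of that level; in this class one molecule passes through the saddle point. The zero-point energy is the vibrational energy left at absolute zero; the saddle point's share less the starting point's is added to the electronic barrier. This step's barrier is 99.8 kcal/mol in electronic energy and 96.8 kcal/mol with zero-point energy: a correction of -3.0 kcal/mol. The class is counted over 51 steps: their median correction is -3.8 kcal/mol, and four in five of them fall between -4.5 kcal/mol and -3.1 kcal/mol; the step told here lies over that range. For a further step of the class: its electronic barrier less 3.8 kcal/mol, margin 0.7 kcal/mol: enough in at least four of five counted steps. Here: 99.8 kcal/mol less 3.8 kcal/mol leaves 96.0 kcal/mol, against 96.8 kcal/mol computed: 0.8 kcal/mol apart, outside the margin.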